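The forecaster could see the structures of the reactants and the product, the bonds that change, and the level and medium of the calculation; it could see no number from that calculation. The step as drawn is `c1cc(ccc1N1CCN(CC1)CCCn1c(s[c:1](c1C)[CH:8]=[CH2:7])=O)C.C[CH:2]C>>O=c1n(CCCN2CCN(c3ccc(cc3)C)CC2)c(C)[c:1](s1)[CH:8][CH2:7][CH:2](C)C`. The step is an attack of a carbon radical at the unsubstituted end of a vinyl arene. The substrate `c1(=O)n(c([c:1]([CH:8]=[CH2:7])s1)C)CCCN1CCN(c2ccc(cc2)C)CC1` carries a vinyl group, C8 and C7, on C1 of a five-membered ring that holds a sulfur atom, a nitrogen atom and a carbonyl group. The isopropyl radical `C[CH:2]C` has its unpaired electron on C2. Between the drawings, C7-C2 forms and C7-C8 falls to a single bond.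

The forecaster reasoned that attack at C7 would leave a radical on C8, delocalized into the ring much like a benzylic radical. It reasoned that the addition would be clearly exothermic, and it expected an early transition state. The forecaster judged that the alkene would gain little polar acceleration from the isopropyl radical. The forecaster assumed that the ring methyl group and the distant piperazine chain would have almost no direct effect on the forming bond. The forecaster thought the step should resemble isopropyl addition to styrene. It reasoned that the polarizable substrate would bind the radical by dispersion before reaction. It expected part of this contact to be lost at the transition state, which should raise the apparent barrier. For the forming bond, the forecaster reasoned that the exothermicity and the secondary radical center would put C7-C2 at the usual value for an early transition state or a little above.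

Now the energies. The measure is gas-phase electronic energy, from the two partners' complex. The source of both energies and geometries is OrbMol v2, which is a neural network potential. In the calculation, the addition has a 6.3 kcal/mol barrier. The blind guess of 7.0 kcal/mol for the barrier was 0.7 kcal/mol too high. This step carries a reaction energy of -32.6 kcal/mol, from one end of the path to the other. The barrier counts from a single conformer and arrangement of the partners, and a lower one may exist.

The geometry comes next, beginning with the vinyl bond and its link to the ring. The optimised structures give C7-C8 of length 1.33 Å in the path's first minimum and a C8-C1 distance of 1.46 Å at the start of the path. Next stand a C7-C8 distance of 1.36 Å in the transition state and a C8-C1 distance of 1.45 Å at the transition state. Then come a C7-C8 distance of 1.50 Å at the path's end and a C8-C1 distance of 1.38 Å at the product end. The new bond shows a C7-C2 distance of 1.54 Å at the product end and a C7-C2 distance of 2.37 Å in the transition structure. The forecast of 2.32 Å for C7-C2 was 0.05 Å too short. The potential approximates ωB97M-V/def2-TZVPD.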